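Two bonds change in `C[C-:3]([N+:1](C1CC1)=[CH2:9])/[CH:8]=[C:7](/C)[CH3:10]>>C/[C:3]([N:1](C1CC1)[CH3:9])=[CH:8]/[C:7](C)=[CH2:10]`: H10-C10 breaks and H10-C9 forms. What has to be known before any number is worth trusting? The structures tell where the hydrogen starts and where it ends. C10 is a methyl carbon on C7, and C9 is the methylene carbon on N1. N1 carries the positive formal charge and a three-membered ring, and C3 carries the negative formal charge and a methyl group. The chain from C10 to C9 runs through C7, C8, C3 and N1. The drawn product asks for changes in that chain as well: C10-C7 rises to a double bond, C7-C8 drops to a single bond, C8-C3 rises to a double bond and N1-C9 drops to a single bond. Both formal charges are gone in the product. As drawn, from left to right, this step is a [1,6] shift of hydrogen from a methyl group, cis to the dipole on the far carbon of the vinyl group, to the methylene end of a vinyl azomethine ylide, giving an N-methyl-1-aminodiene.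

The saddle point and the minima on both sides were optimised at B3LYP-D3(BJ)/def2-SVP, in the gas phase, and each other level here is a single point on those structures. That leaves three questions open. How high is the barrier at the level of the optimisation? What happens to that number at each of the other levels? How much energy separates the two ends of the step? Unless the sentence names something else, read every energy as electronic energy at B3LYP-D3(BJ)/def2-SVP in the gas phase and every barrier as measured from the reactant at its lowest located minimum.

A barrier is always a barrier at some level, so the sceptic begins with what a change of level does to it. What happens when only the basis set is changed? From B3LYP-D3(BJ)/def2-SVP to B3LYP-D3(BJ)/def2-TZVP//B3LYP-D3(BJ)/def2-SVP the barrier, counted from the reactant at its lowest located minimum, rises by 2.3 kcal/mol; both barriers are in electronic energy in the gas phase. What if the basis set is changed again, within the same family of functionals? From B3LYP-D3(BJ)/def2-SVP to B3LYP/6-31G(d)//B3LYP-D3(BJ)/def2-SVP the barrier, counted from the reactant at its lowest located minimum, rises by 1.5 kcal/mol (this shift includes the effect of dropping the dispersion correction); both barriers are in electronic energy in the gas phase. Now keep that basis set and change the functional: what then? From B3LYP-D3(BJ)/def2-SVP to M06-2X/6-31G(d)//B3LYP-D3(BJ)/def2-SVP the barrier, counted from the reactant at its lowest located minimum, rises by 1.1 kcal/mol; both barriers are in electronic energy in the gas phase. And what of a further functional, on the basis set of the optimisation? From B3LYP-D3(BJ)/def2-SVP to ωB97X-D/def2-SVP//B3LYP-D3(BJ)/def2-SVP the barrier, counted from the reactant at its lowest located minimum, moves by 0.6 kcal/mol: the two values count as about the same; both barriers are in electronic energy in the gas phase.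

Differences name no barrier. The values themselves are still needed, in the same order, beginning at the level of the optimisation. The calculation arrives there at a barrier of 5.2 kcal/mol above the reactant at its lowest located minimum, in electronic energy at B3LYP-D3(BJ)/def2-SVP in the gas phase. The change of basis set yields a barrier of 7.5 kcal/mol above the reactant at its lowest located minimum, in electronic energy at B3LYP-D3(BJ)/def2-TZVP//B3LYP-D3(BJ)/def2-SVP in the gas phase. The next single point brings a barrier of 6.7 kcal/mol above the reactant at its lowest located minimum, in electronic energy at B3LYP/6-31G(d)//B3LYP-D3(BJ)/def2-SVP in the gas phase. The change of functional on that basis set gives a barrier of 6.3 kcal/mol above the reactant at its lowest located minimum, in electronic energy at M06-2X/6-31G(d)//B3LYP-D3(BJ)/def2-SVP in the gas phase. The remaining level gives a barrier of 4.6 kcal/mol above the reactant at its lowest located minimum, in electronic energy at ωB97X-D/def2-SVP//B3LYP-D3(BJ)/def2-SVP in the gas phase.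

What, then, separates the two ends of the step? The two minima are linked by a reaction energy of -22.6 kcal/mol between the reactant and the product, each at its lowest located minimum, in electronic energy at B3LYP-D3(BJ)/def2-SVP in the gas phase. The change of basis set yields a reaction energy of -22.1 kcal/mol between the reactant and the product, each at its lowest located minimum, in electronic energy at B3LYP-D3(BJ)/def2-TZVP//B3LYP-D3(BJ)/def2-SVP in the gas phase. The next single point brings a reaction energy of -22.8 kcal/mol between the reactant and the product, each at its lowest located minimum, in electronic energy at B3LYP/6-31G(d)//B3LYP-D3(BJ)/def2-SVP in the gas phase. The change of functional gives a reaction energy of -26.7 kcal/mol between the reactant and the product, each at its lowest located minimum, in electronic energy at M06-2X/6-31G(d)//B3LYP-D3(BJ)/def2-SVP in the gas phase. The remaining level closes the series with a reaction energy of -27.0 kcal/mol between the reactant and the product, each at its lowest located minimum, in electronic energy at ωB97X-D/def2-SVP//B3LYP-D3(BJ)/def2-SVP in the gas phase.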